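`[cH:3]1[cH:11][n:10][n:1][cH:2][n:5]1.COC(=O)[C:8](OC(C)=O)=[CH2:9]>>COC(=O)[C@:8]1(OC(C)=O)[C@@H:11]2[CH:3]=[N:5][C@@H:2]([N:1]=[N:10]2)[CH2:9]1`

`[cH:3]1[cH:11][n:10][n:1][cH:2][n:5]1.COC[C:8](C(=O)OC)=[CH2:9]>>COC[C@@:8]1(C(=O)OC)[C@@H:11]2[CH:3]=[N:5][C@@H:2]([N:1]=[N:10]2)[CH2:9]1`

Taken from left to right as drawn, each of the two reactions is a Diels-Alder reaction of an azine with an alkene or allene.

The acetoxy member and the methoxymethyl member start from the same azine, a six-membered ring of the atoms C3, C11, N10, N1, C2 and N5, and each takes an alkene whose double bond C8-C9 ends in a methylene group at C9 and carries a methyl ester group on C8. On the right-hand side of each reaction stands one bicyclic molecule, the adduct of the two partners. Its bridgeheads are C11 and C2, joined by three bridges of two atoms each: C3 and N5, N10 and N1, C8 and C9. Two bonds are new, alike in both members: C11-C8 forms and C2-C9 forms. No pair of atoms bonded on the left-hand side stands unbonded on the right-hand side; the old bonds change in order alone. C8-C9 drops to a single bond. In the former azine ring, N10-N1 and C3-N5 rise to double bonds, and C11-N10, N1-C2, C3-C11 and C2-N5 drop to single bonds. The two members differ in one group, the other substituent on C8. In the acetoxy member that group is attached to C8 through an oxygen atom, in the methoxymethyl member through a methylene carbon. On both sides of each reaction the group stands directly on C8, an atom whose bonds change.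

Lower means more negative or less positive, and a lower member is named only where the two differ by more than 1.0 kcal/mol; the structures of reactants and products were optimised once, in the gas phase, and both media use them; what is compared throughout is the electronic reaction energy at B3LYP-D3(BJ)/def2-SVP; both reaction energies are defined alike: the difference between the separate, relaxed molecules of the two sides, with the left-hand side subtracted.

For the reaction energy in the gas phase the calculation returns -15.9 kcal/mol for the acetoxy member and -14.8 kcal/mol for the methoxymethyl member: the acetoxy member is lower in reaction energy by 1.1 kcal/mol.

In a conductor-like polarizable continuum model of acetonitrile the acetoxy member shows a reaction energy of -13.3 kcal/mol, the methoxymethyl member one of -13.4 kcal/mol: a difference of 0.1 kcal/mol, too close to call.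

Run the methoxymethyl member's reaction forwards and the acetoxy member's backwards, on paper: the energy of that exchange is the methoxymethyl member's reaction energy less the acetoxy member's.

From the gas phase to the conductor-like model of acetonitrile, +2.6 kcal/mol is the shift of the acetoxy member's reaction energy and +1.4 kcal/mol that of the methoxymethyl member's; the difference was +1.1 kcal/mol and becomes -0.1 kcal/mol: a change of 1.2 kcal/mol.

The count for this class covers 319 pairs built from 277 reactions: signs aside, the median is 1.5 kcal/mol for a reaction energy's shift and 0.7 kcal/mol for a difference's change, and 1.3 kcal/mol bounds the change in eight pairs out of ten; of 233 pairs with a lower member in the gas phase, that member is still the lower in the conductor-like model of acetonitrile in 207, the other one in none, and the call is too close in 26; this pair is one of the pairs counted for the class.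

Looking ahead to the next pair of this class, estimate the difference in the conductor-like model of acetonitrile by the one in the gas phase; eight times out of ten the two lie within 1.3 kcal/mol; in 207 of the 233 ranked pairs the lower member stays the same; single reaction energies are shifted at least twice as much, 1.5 kcal/mol against 0.7 kcal/mol in the median; agreement between the two settings is counted; the accuracy of the continuum model is a separate matter.

In this pair the difference changes by 1.2 kcal/mol, within the rule's 1.3 kcal/mol; the ranking that can be given in the gas phase, with the acetoxy member lower, is too close to call in the conductor-like model of acetonitrile.

How often such an estimate holds was counted on some computed cases of the class; for further cases it may hold less often.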